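`[CH:3]#[N+:7][S-:2].C[C:4](C)=[CH:9]c1ccccc1F>>C[C:4]1(C)[CH:3]=[N:7][S:2][C@@H:9]1c1ccccc1F`

`[CH:3]#[N+:7][S-:2].C[C:4](C)=[CH:9]CC#N>>C[C:4]1(C)[CH:3]=[N:7][S:2][C@@H:9]1CC#N`

Read from left to right, both reactions drawn here are of one class: each is a 1,3-dipolar cycloaddition of a nitrile sulfide to an alkene.

The single change between the two structures is the group on C9: a 2-fluorophenyl ring in the 2-fluorophenyl member, a cyanomethyl group in the cyanomethyl member. In the 2-fluorophenyl member, the fluorine stands on the ring carbon next to the one joined to C9; in the cyanomethyl member, a methylene carbon joined to C9 carries the cyano group. The nitrile sulfide is the same in both members: a chain of three atoms in which C3 bears one hydrogen and a triple bond to N7, N7 carries the formal positive charge, and S2, singly bonded to N7, carries the formal negative charge. Each alkene has C4, bearing two methyl groups, doubly bonded to C9, which bears one hydrogen and the changed group. That group sits directly on an atom that gains a bond. In both members, two bonds form: C3-C4 and S2-C9. C4-C9 drops to a single bond, and C3-N7, drawn triple in the nitrile sulfide, is drawn double in the product. Each product holds a five-membered ring. That ring runs C3, N7, S2, C9, C4, with two methyl groups on C4 and the changed group on the stereocentre C9.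

Either member's barrier starts from the separated molecules; gaps of 1.0 kcal/mol or less are left uncalled; both levels are asked on one set of geometries, optimised at B3LYP-D3(BJ)/def2-SVP; the numbers compared are electronic energies in the gas phase.

At B3LYP-D3(BJ)/def2-SVP one finds a barrier of 6.1 kcal/mol for the 2-fluorophenyl member and of 5.8 kcal/mol for the cyanomethyl member: the two lie 0.3 kcal/mol apart, too close to call.

The barriers at ωB97M-V/def2-TZVP are 12.0 kcal/mol for the 2-fluorophenyl member and 10.6 kcal/mol for the cyanomethyl member: the two lie 1.4 kcal/mol apart, and the cyanomethyl member has the lower barrier.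

The 2-fluorophenyl member's barrier moves by +5.9 kcal/mol from B3LYP-D3(BJ)/def2-SVP to ωB97M-V/def2-TZVP, the cyanomethyl member's by +4.8 kcal/mol: the gap (the cyanomethyl member's barrier less the 2-fluorophenyl member's) goes from -0.3 kcal/mol to -1.4 kcal/mol and so moves by 1.1 kcal/mol.

Across 522 counted pairs of 364 reactions in this class, a gap moves by 0.4 kcal/mol in the median where a barrier moves by 5.1 kcal/mol (sizes alone), and by 0.8 kcal/mol or less in eight pairs of ten; where the gap is called at B3LYP-D3(BJ)/def2-SVP, in 284 pairs, the order holds at ωB97M-V/def2-TZVP in 243, turns in none and is too close to call in 41; this pair is among those counted.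

For a further pair of this class, the gap at ωB97M-V/def2-TZVP is usually found within 0.8 kcal/mol of the gap at B3LYP-D3(BJ)/def2-SVP; a barrier by itself moves by 5.1 kcal/mol in the median, at least twice as far as a gap (0.4 kcal/mol); what is counted is how the change of level carries through a pair, not the error of either level.

Here the gap moves by 1.1 kcal/mol and so lies beyond the 0.8 kcal/mol that eight of ten keep; the order of the two is too close to call at B3LYP-D3(BJ)/def2-SVP and called at ωB97M-V/def2-TZVP, with the cyanomethyl member the lower.

How often such an estimate holds was counted on some computed cases of the class; for further cases it may hold less often.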